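On the reacting atoms of `CC(C)O/C=[C:5]1\[CH2:6][C:3](=O)[O:7]1>>CC(C)OC=[C:5]=[O:7].O=[C:3]=[CH2:6]` sit a double bond out of the ring at C5, a carbonyl oxygen at C3, two hydrogens at C6, and at O7 nothing beyond its two ring bonds. The step drawn here, read from left to right, is a [2+2] cycloreversion of a 4-alkylidene beta-lactone to two ketenes.

The reactant is a single molecule with a single ring. That ring has four atoms, C3, C6, C5 and O7, joined in that order and closed by the bond from O7 back to C3. C3 is the carbonyl carbon of the lactone, and it holds the ring oxygen O7 on one side and the methylene carbon C6 on the other. C5 holds O7 and C6 inside the ring. Outside the ring, C5 is double-bonded to a carbon that carries one hydrogen and the isopropoxy group. The oxygen of that group is joined to a carbon bearing two methyl groups, and none of the bonds in this side chain stands among those that change.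

Two bonds break: C6-C5 and C3-O7. They are opposite edges of the ring and share no atom, so the ring opens into two fragments of two ring atoms each, C3 with C6 and C5 with O7. C6-C3 rises to a double bond, and O7-C5 rises to a double bond. C3 now bears two double bonds, to its carbonyl oxygen and to the methylene carbon C6, and this fragment is the parent ketene. C5 also bears two double bonds, to O7 and to the carbon with the isopropoxy group, and this fragment is the isopropoxy ketene.

Counted from the reactant at its lowest located minimum: electronic energies, gas phase, geometries from B3LYP-D3(BJ)/def2-SVP throughout. 50.6 kcal/mol at B3LYP/def2-SVP, 49.3 kcal/mol at B3LYP-D3(BJ)/def2-SVP: this step's barrier moves by -1.3 kcal/mol between the two. Among the 42 steps of its class computed alike the median move is -1.3 kcal/mol; between -1.9 kcal/mol and -1.0 kcal/mol lie eight of ten: this step lies inside that span. What to allow for on a next step of this class computed alike: 0.6 kcal/mol around the barrier at B3LYP/def2-SVP with the class's median added, as in eight of ten or more of these steps. For this step too the sum came within the allowance: 49.3 kcal/mol, 0.0 kcal/mol from its barrier at B3LYP-D3(BJ)/def2-SVP; with nothing added the two barriers lie 1.3 kcal/mol apart; this step is one of the 42 steps counted.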